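Which bonds change in the step `C[CH:2]([CH3:3])[C@@H:1](N)[CH:9]=O>>C/[CH:2]=[CH:1]\N.O=[CH:9][CH3:3]`, and how high is the barrier of this step? The bonds that change in this step: a carbon-carbon bond forms, two carbon-carbon bonds break and a carbon-carbon single bond becomes a double bond; the members of its class, steps that start from one molecule, drawn from two public data sets and recomputed here, share this pattern. The class takes in which changing bonds share an atom and leaves out all else in a structure; in size the members go up to 10 non-hydrogen atoms. C3-C9 forms, C1-C9 breaks, C2-C3 breaks and C1-C2 rises to a double bond. The reactant is one open-chain amino aldehyde. C9 is its aldehyde carbon, doubly bonded to oxygen and bearing one hydrogen. C9 is joined to C1, the stereocentre of the molecule, which bears the amino group and one hydrogen. C1 is also joined to C2, which bears one hydrogen and two methyl groups. One of these methyl groups is C3, and the other carries no label. At the saddle point the reacting atoms C1, C2, C3 and C9 form a ring of four atoms. Two molecules stand on the product side. One is an enamine with the new double bond between C1 and C2: C1 bears the amino group and C2 bears the unlabelled methyl group, and the two groups are drawn on the same side of the double bond. The other is acetaldehyde, in which the new bond makes C3 the methyl group on the aldehyde carbon C9. Measured from the minimum at the reactant end of the path, the two barriers share one level, B3LYP-D3(BJ)/def2-SVP in the gas phase, which also gave geometries and harmonic frequencies; in this class one molecule passes through the saddle point. To the electronic barrier is added the change in zero-point energy, the energy that a molecule's vibrations keep even at absolute zero. This step's barrier: 84.1 kcal/mol in electronic energy, 81.8 kcal/mol with zero-point energy; the correction is -2.3 kcal/mol. 406 steps of the class are counted: their median correction is -2.8 kcal/mol, and four of five run from -3.8 kcal/mol to -2.0 kcal/mol; this step's correction lies inside that range. A margin of 1.0 kcal/mol around the electronic barrier less 2.8 kcal/mol took in at least four in five of these steps: keep it for a further step. Tried on this step: 84.1 kcal/mol with 2.8 kcal/mol taken off comes to 81.3 kcal/mol; the calculation gives 81.8 kcal/mol: 0.5 kcal/mol off, inside the margin.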